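As drawn in `C/[N:7]=[CH:8]/[CH:1]=[CH:2]\[O:4][C:3](=O)c1ccc([N+](=O)[O-])cc1>>C[N:7](/[CH:8]=[CH:1]\[CH:2]=[O:4])[C:3](=O)c1ccc([N+](=O)[O-])cc1`, a methyl group sits on N7 and an acyl group on O4, at the two ends of the open chain N7, C8, C1, C2, O4. As drawn, from left to right, this step is a 1,5-shift of an acyl group from oxygen to nitrogen.

The reactant is an imine at one end of that chain and an enol ester at the other. N7 is joined by a double bond to C8 and by a single bond to the methyl carbon; the methyl group and C1 stand trans across that double bond. C8, C1 and C2 each carry one hydrogen and no other substituent. C1 and C2 share the other double bond of the chain, with C8 and O4 cis across it. The acyl carbon C3 is bonded to O4, to a carbonyl oxygen and to a benzene ring, and that six-membered ring carries a nitro group para to C3. Four atoms, C8, C1, C2 and O4, stand between N7 and C3 along the chain, and the ring and its nitro group stand unchanged in the product.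

The N7-C3 bond forms and the O4-C3 bond breaks. C8-C1 rises to a double bond and C2-O4 rises to a double bond; N7-C8 drops to a single bond and C1-C2 drops to a single bond. The product is an amide at N7, which now bears the methyl group, C3 and C8; C2 is now an aldehyde carbon with O4 as its carbonyl oxygen, and N7 and C2 stand cis across the new double bond between C8 and C1.

Counted from the reactant at its lowest located minimum: electronic energies, gas phase, geometries from B3LYP-D3(BJ)/def2-SVP throughout. This step's barrier reads 15.6 kcal/mol at B3LYP/def2-SVP and 11.0 kcal/mol at B3LYP-D3(BJ)/def2-SVP, a move by -4.6 kcal/mol. The class's own record, 64 steps computed alike: a median move of -1.8 kcal/mol, eight of ten from -4.8 kcal/mol to -0.6 kcal/mol: this step lies inside that span. The barrier at B3LYP/def2-SVP with the class's median added came within 3.0 kcal/mol of the barrier at B3LYP-D3(BJ)/def2-SVP in eight of ten or more of these steps: allow for as much on a next step of the class. On this step itself 15.6 kcal/mol with the median added gives 13.8 kcal/mol, 2.8 kcal/mol from the 11.0 kcal/mol at B3LYP-D3(BJ)/def2-SVP: within that allowance.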